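`[CH:2]#[N+:7][NH-:8].C[C:6](c1ncco1)=[O:9]`

C2-O9 and N8-C6 are the two bonds to be made in `[CH:2]#[N+:7][NH-:8].C[C:6](c1ncco1)=[O:9]>>C[C@:6]1(c2ncco2)[NH:8][N:7]=[CH:2][O:9]1`. As drawn, from left to right, this step is a 1,3-dipolar cycloaddition of a nitrile imine to a carbonyl group.

The nitrile imine `[CH:2]#[N+:7][NH-:8]` has C2 bearing one hydrogen and triply bonded to N7, which carries a formal positive charge. N7 is singly bonded to N8, which bears one hydrogen and a formal negative charge. The ketone `C[C:6](c1ncco1)=[O:9]` has C6 as its carbonyl carbon, double-bonded to O9 and bearing a methyl group and an oxazole ring, attached through the ring carbon between the ring nitrogen and the ring oxygen. The right side is the single molecule `C[C@:6]1(c2ncco2)[NH:8][N:7]=[CH:2][O:9]1`, a five-membered ring of C6, N8, N7, C2 and O9 with no formal charges. C2-O9 joins the carbon end of the nitrile imine to the carbonyl oxygen, and N8-C6 joins its nitrogen end to the carbonyl carbon. C2-N7 drops to a double bond and O9-C6 drops to a single bond; as drawn, no two atoms part company. In the product C6 bears four different substituents, the methyl group, the oxazole ring, N8 and O9, and is drawn as a stereocentre of defined configuration.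

Electronic energies in the gas phase are used throughout; each reaction energy is taken between the separate, relaxed molecules of the two sides; one set of geometries, optimised at B3LYP-D3(BJ)/def2-SVP, serves both levels. At M06-2X/def2-TZVP this step's reaction energy is -52.5 kcal/mol; at ωB97M-V/def2-TZVP it is -54.8 kcal/mol; the shift is -2.3 kcal/mol. For this class (67 counted steps), shifts run from -2.9 kcal/mol to -1.3 kcal/mol in eight cases of ten, with a median of -2.0 kcal/mol; among those counted, this step lies inside that span. With a further step of this class in hand, take 2.0 kcal/mol off its reaction energy at M06-2X/def2-TZVP to estimate the one at ωB97M-V/def2-TZVP, allowing 0.9 kcal/mol (how far the span above reaches from its median); it is the shift's spread that the margin measures: how near either level comes to the true value is another matter. For this step the rule yields -52.5 kcal/mol less 2.0 kcal/mol, that is -54.5 kcal/mol, where ωB97M-V/def2-TZVP gives -54.8 kcal/mol; the difference, 0.3 kcal/mol, is inside the margin.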